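Start with what you can read off the drawing, the groups on and next to the reacting atoms: `Fc1ccc([N:6]=[C:7]=[N:2]c2ccc(F)cc2)cc1.[O:1]=[CH:3][OH:9]>>Fc1ccc([NH:6]/[C:7](=[N:2]/c2ccc(F)cc2)[O:1][CH:3]=[O:9])cc1`. The step drawn here, read from left to right, is an addition of a carboxylic acid to a carbodiimide over a ring of six, giving the O-acylisourea.

What do you have on the left? One molecule is the carbodiimide `Fc1ccc([N:6]=[C:7]=[N:2]c2ccc(F)cc2)cc1`. Each of its two nitrogens, N6 and N2, carries a para-fluorophenyl ring, and C7 is the carbon between them. The other molecule is formic acid, `[O:1]=[CH:3][OH:9]`. Its carbon, C3, carries one hydrogen; O1 is its carbonyl oxygen, and O9 is its hydroxyl oxygen, the one that holds H9.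

And on the right? You find one molecule, the O-acylisourea `[O:9]=[CH:3][O:1]/[C:7](=[N:2]\c1ccc(F)cc1)[NH:6]c1ccc(F)cc1`, with a formyl group on O1.

Which bonds are new? Look at the central carbon of the carbodiimide: C7-O1 forms, and the oxygen that it takes is the carbonyl oxygen of the acid. Now look at the nitrogen that receives the acid's hydrogen: N6-H9 forms. Which bond is gone? O9-H9 breaks, and the acid has lost its hydroxyl hydrogen.

What happens to the bonds that stay in place? In the drawing, N6-C7 drops to a single bond. Inside the acid's part, O1-C3 drops to a single bond and C3-O9 rises to a double bond. Can you say which oxygen is which on the right? O1 now links C3 to C7, and O9 is the carbonyl oxygen of the formyl group.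

Energies, geometries and harmonic frequencies alike come from B3LYP-D3(BJ)/def2-SVP, gas phase; the two reaction energies told here are taken between the separate, relaxed molecules of the two sides, as the product side's energy less the reactant side's; the class is one in which two molecules become one; each species counts as an ideal gas at 1 atm, 298.15 K; what is called the entropy term is minus the temperature times the change of entropy: plus where entropy is lost, minus where it is gained. This step's reaction energy: -18.2 kcal/mol in electronic energy, -2.8 kcal/mol in free energy; the correction is +15.4 kcal/mol. +13.2 kcal/mol is the entropy term by itself: two freely moving molecules have become one, which trades translation and rotation for vibration; the rest of the correction, +2.2 kcal/mol, is zero-point energy and thermal enthalpy. Over all 30,148 computed steps in which two molecules become one, whatever their class, none larger than 28 non-hydrogen atoms, the correction has a median of +18.1 kcal/mol, and four in five lie between +16.0 kcal/mol and +19.8 kcal/mol; so the rule by the count of molecules reads, for a step of no known class: its electronic reaction energy plus 18.1 kcal/mol, with 2.1 kcal/mol as the margin. That count is mostly of cycloadditions, though, and a whole class of any kind can lie outside its margin, often at about 15 kcal/mol. Counting this class alone, 71 steps give a median correction of +15.3 kcal/mol, four in five between +14.6 kcal/mol and +16.4 kcal/mol; this step lies inside that range. The class's rule gives a further step's reaction energy in free energy as its electronic reaction energy plus 15.3 kcal/mol, and its margin is 1.1 kcal/mol, and at least four in five of the counted corrections lie that near the median; such a margin covers the correction alone and says nothing of how accurate either reaction energy is. The rule by the count of molecules, worked on this step, gives -0.1 kcal/mol where the calculation has -2.8 kcal/mol: 2.7 kcal/mol apart, outside that rule's margin of 2.1 kcal/mol. The class's rule yields -18.2 kcal/mol plus 15.3 kcal/mol, that is -2.9 kcal/mol, and leaves 0.1 kcal/mol to the computed -2.8 kcal/mol: inside the class's margin of 1.1 kcal/mol; here the class's rule comes nearer.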